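The task is to follow `C=CC[N+:5](=[CH2:1])[O-:9].CC(=O)N[C:3](C)=[CH2:7]>>C=CC[N:5]1[CH2:1][CH2:7][C@@:3](C)(NC(C)=O)[O:9]1` along its path, and to say how high its barrier is and where its transition state lies.

The reacting atoms form a ring of five atoms: C1, N5 and O9 of the species `C=CC[N+:5](=[CH2:1])[O-:9]`, with C3 and C7 of the species `[CH2:7]=[C:3](C)NC(C)=O`. As drawn, from left to right, this step is a 1,3-dipolar cycloaddition of a nitrone to an alkene. In the nitrone, N5 bears the allyl group and the positive formal charge, O9 bears the negative formal charge, and N5 is double-bonded to C1, a methylene end. In the alkene, C3 bears a methyl group and the nitrogen of an amide group, and it is double-bonded to C7, the other methylene end.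

Two bonds form: C1-C7 joins the two methylene ends, and O9-C3 joins the oxygen to the substituted alkene carbon. C1-N5 drops to a single bond, and C7-C3 drops to a single bond. The drawn product `C=CC[N:5]1[CH2:1][CH2:7][C@@:3](C)(NC(C)=O)[O:9]1` has a closed ring running through N5, C1, C7, C3 and O9, with the allyl group still on N5. In that product, C3 carries four different groups: O9, C7, the methyl group and the amide nitrogen. The optimised transition state is endo, the reference group on the alkene being the methyl group on C3.

What follows is electronic energy at B3LYP-D3(BJ)/def2-SVP in the gas phase, with each barrier counted from the complex of the two partners, wherever nothing else is named. The bond orders are of Wiberg's kind, in the IAO basis. The two atom pairs to watch are C1 with C7 and O9 with C3: the point at 4% of the stretch of the path in which the bonds change has an electronic energy at B3LYP-D3(BJ)/def2-SVP in the gas phase of 7.0 kcal/mol above the complex of the two partners, with 2.68 Å for C1-C7 (bond order 0.06), 2.57 Å for O9-C3 (0.05).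

Where does the transition state lie? 43% of the stretch of the path in which the bonds change lies before the transition state. Judged by how far the bond changes have come at the transition state, 37% on average (under 40% early, over 60% late), the transition state is early; the per cent of the stretch says where it lies on the way, which is another measure.

How high is the barrier? The calculation gives a barrier that comes to 16.4 kcal/mol in electronic energy above the complex of the two partners at B3LYP-D3(BJ)/def2-SVP in the gas phase. Beside it stands a barrier that comes to 19.9 kcal/mol in electronic energy above the complex of the two partners at ωB97M-V/def2-TZVP//B3LYP-D3(BJ)/def2-SVP in the gas phase. The path has a single stage.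

The bonds to read again are C1-C7 and O9-C3: the point at 99% of the stretch of the path in which the bonds change has an electronic energy at B3LYP-D3(BJ)/def2-SVP in the gas phase of 14.9 kcal/mol below the complex of the two partners, with 1.55 Å for C1-C7 (bond order 0.98), 1.57 Å for O9-C3 (0.82). From the point at 99% of that stretch the energy has 4.6 kcal/mol yet to fall to the minimum at the product end of the path. The calculation finds a -19.5 kcal/mol reaction energy in electronic energy between the minima at the two ends of the path at B3LYP-D3(BJ)/def2-SVP in the gas phase.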